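`Fc1ccc([C:9]#[N+:8][O-:5])cc1.C/[CH:3]=[CH:2]/C`

Notes to self on one position: the group on C2 of the alkene partner. Four groups are tried there: methyl, chloro, formyl and bromo. The four alkenes are `C/C=C/C`, `C/C=C/Cl`, `C/C=C/C=O` and `C/C=C/Br`. Each meets the same partner, `[O-][N+]#Cc1ccc(F)cc1`, and the methyl case written out with labels is `Fc1ccc([C:9]#[N+:8][O-:5])cc1.C/[CH:3]=[CH:2]/C>>C[C@@H:3]1[C:9](c2ccc(F)cc2)=[N:8][O:5][C@H:2]1C`.

What all four share, read off the drawing. Two bonds form, C9-C3 and O5-C2, and they close a ring through C3, C9, N8, O5 and C2. C3-C2 drops to a single bond. C9-N8 drops to a double bond. O5-N8 is drawn single on both sides. The formal charges on N8 and O5 in the partner are gone from the drawn product. At the transition state the reacting atoms form a ring of five atoms in every member.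

What differs sits right on a reacting atom. C2 is the carbon that takes up O5, and the varied group hangs directly on it. C3, the carbon that takes up C9, carries a methyl group in all four members. Nothing changes as drawn on C9, N8 or O5, or on the fluorinated ring of the partner.

As drawn, the members fall into two pairs. Chloro and bromo put a halogen on C2, while methyl and formyl put a carbon there. The formyl group also brings a carbon-oxygen double bond next to C2.

Open questions. How high is the climb for each group? Does the pairing by the atom on C2 show up in the barriers? Which other quantity changes from member to member along with the barrier: a distance at the transition state, a charge, the reaction energy?

For the numbers, energies are given in electronic energy at ωB97M-V/def2-TZVP//B3LYP-D3(BJ)/def2-SVP in the gas phase, unless something else is named, and a barrier is counted from the separated molecules. In the calculation, the climb runs in rising order of the barrier in electronic energy above the separated molecules at ωB97M-V/def2-TZVP//B3LYP-D3(BJ)/def2-SVP in the gas phase: the formyl member, 13.5 kcal/mol; the methyl member, 14.7 kcal/mol; the bromo member, 15.8 kcal/mol, and the chloro member, 15.8 kcal/mol, about the same. The spread across the group comes out as a range of 2.3 kcal/mol between the lowest and the highest value of the barrier in electronic energy above the separated molecules at ωB97M-V/def2-TZVP//B3LYP-D3(BJ)/def2-SVP in the gas phase in the series.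

Next, the transition state itself. For everything on bonds and atoms from here on, the charges are IAO charges and the bond orders are of Wiberg's kind, in the IAO basis, at B3LYP-D3(BJ)/def2-SVP. The transition state is early in all four members. How far apart are the atoms of the two new bonds at that point? The optimised structures have C9-C3 at 2.23 Å and O5-C2 at 2.36 Å at the transition state of the methyl member and C9-C3 at 2.18 Å and O5-C2 at 2.36 Å at the transition state of the chloro member. Next to those stand C9-C3 at 2.14 Å and O5-C2 at 2.37 Å at the transition state of the formyl member and C9-C3 at 2.17 Å and O5-C2 at 2.35 Å at the transition state of the bromo member. And in bond order, how far have the two new bonds come for the two carbon groups on C2? For these, C9-C3 stands at 30% of its change in bond order at the transition state of the methyl member, and O5-C2 stands at 22% of its change in bond order. Alongside, C9-C3 stands at 34% of its change in bond order at the transition state of the formyl member, and O5-C2 stands at 20% of its change in bond order.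

Does the C9-C3 distance at the transition state go along with the barrier?

Among the four members, in two of the four pairs that differ in both, the lower barrier in electronic energy above the separated molecules at ωB97M-V/def2-TZVP//B3LYP-D3(BJ)/def2-SVP in the gas phase goes with the shorter C9-C3 distance at the transition state, in the other two with the longer: the two do not go one way together; in one further pair the barrier differs though that distance does not.

Now the atom that carries the group: In rising order of the charge on C2 at the transition state: the bromo member, -0.18 e, and the formyl member, -0.17 e, about the same; the chloro member, -0.13 e; the methyl member, -0.08 e.

Does the charge on C2 go along with the barrier?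

Among the four members, in two of the four pairs that differ in both, the lower barrier in electronic energy above the separated molecules at ωB97M-V/def2-TZVP//B3LYP-D3(BJ)/def2-SVP in the gas phase goes with the more negative charge on C2 at the transition state, in the other two with the less negative: the two do not go one way together; in one further pair the barrier differs though that charge does not.

At C3, which carries the methyl group in every member, the calculation has the charges in rising order of the charge on C3 at the transition state: the chloro member, -0.15 e, and the methyl member, -0.15 e, and the bromo member, -0.14 e, about the same; the formyl member, -0.10 e.

What separates the two sides of each step, once the ring is closed and the molecules are relaxed? For the four rings, in rising order of the reaction energy in electronic energy between the separate, relaxed molecules of the two sides at ωB97M-V/def2-TZVP//B3LYP-D3(BJ)/def2-SVP in the gas phase: the chloro member, -52.5 kcal/mol, and the bromo member, -52.4 kcal/mol, about the same; the methyl member, -51.1 kcal/mol; the formyl member, -45.3 kcal/mol.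

Does the reaction energy go along with the barrier here?

Among the four members, in every pair that differs in both, the lower barrier in electronic energy above the separated molecules at ωB97M-V/def2-TZVP//B3LYP-D3(BJ)/def2-SVP in the gas phase goes with the higher reaction energy between the separate, relaxed molecules of the two sides.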